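The reactant `CCO[C@@]1(C)C[C@:2]2(C)[N:6]=[N:1][C@H:7]1[N:4]=[N:9]2` is a bicyclic molecule whose bridgeheads are C2 and C7, and the two reacting carbons have different neighbours. C2 carries a methyl group and is joined to a ring methylene. C7 carries a hydrogen and is joined to a ring carbon that bears an ethoxy group and a methyl group. Three bridges of two atoms each link the bridgeheads: the pair N6 and N1, the pair N4 and N9, and the two ring carbons just named. Both nitrogen pairs are drawn with a double bond.

The reaction as written is `CCO[C@@]1(C)C[C@:2]2(C)[N:6]=[N:1][C@H:7]1[N:4]=[N:9]2>>CCO[C@@]1(C)C[C:2](C)=[N:6][N:1]=[CH:7]1.[N:4]#[N:9]`. Two bonds break, C2-N9 and N4-C7, and N4 and N9 leave as `[N:4]#[N:9]`. In the drawn structures, C2-N6 rises to a double bond, C7-N1 rises to a double bond, N1-N6 drops to a single bond, and N9-N4 rises to a triple bond. The product `CCO[C@]1(C)[CH:7]=[N:1][N:6]=[C:2](C)C1` is a six-membered ring. It holds C2, N6, N1, C7 and the two carbons of the former carbon bridge.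

Several questions stand open. Where along the path does the transition state lie, and how high is the barrier? Do C2-N9 and N4-C7 change together or one after the other? How many stages does the path have?

What follows is electronic energy at B3LYP-D3(BJ)/def2-SVP in the gas phase wherever nothing else is named, with each barrier counted from the minimum at the reactant end of the path; the bond orders are of Wiberg's kind, in the IAO basis. What there is to look at near the reactant end is the pair of bonds that tie N9 and N4 to the bridgeheads. 1% into the stretch of the path in which the bonds change, the electronic energy at B3LYP-D3(BJ)/def2-SVP in the gas phase stands at 1.5 kcal/mol above the minimum at the reactant end of the path; C2-N9 is 1.54 Å long (bond order 0.90), N4-C7 is 1.51 Å long (0.93).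

Where, then, is the saddle point? The transition state lies at 30% of the stretch of the path in which the bonds change, and judged by how far the bond changes have come, the transition state is central. The climb to that saddle point comes to a 9.6 kcal/mol barrier in electronic energy above the minimum at the reactant end of the path at B3LYP-D3(BJ)/def2-SVP in the gas phase. Beside it stands a 12.3 kcal/mol barrier in electronic energy above the minimum at the reactant end of the path at ωB97M-V/def2-TZVP//B3LYP-D3(BJ)/def2-SVP in the gas phase.

The two breaking bonds are the next concern. At the saddle point, C2-N9 and N4-C7 are about equally far along at the transition state. Each bond can also be placed on the stretch as a whole: C2-N9 is half changed at 33% of the stretch of the path in which the bonds change, and N4-C7 is half changed at 36% of that stretch.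

The next place to look lies beyond the saddle point, with the same two bonds in view. 52% into the stretch of the path in which the bonds change, the electronic energy at B3LYP-D3(BJ)/def2-SVP in the gas phase stands at 2.4 kcal/mol above the minimum at the reactant end of the path; C2-N9 is 2.07 Å long (bond order 0.24), N4-C7 is 2.01 Å long (0.28).

That leaves the question of the stages. The path has a single stage.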